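A: Take `F[C:2](=[CH2:4])/[C:1](c1ccccc1)=[CH:8]\[CH3:5]>>F/[C:2]([CH3:4])=[C:1](\c1ccccc1)[CH:8]=[CH2:5]`. The phenyl group sits on C1 and the fluorine on C2, so both stand on the inner carbons of the diene. C4 is the methylene end, bonded to C2. C5 is the methyl carbon at the other end, bonded to C8, and it carries H5.

B: Which bonds have to change?

A: H5-C4 forms and H5-C5 breaks. C5-C8 rises to a double bond and C1-C2 rises to a double bond, while C2-C4 drops to a single bond and C8-C1 drops to a single bond. The step drawn here, read from left to right, is a [1,5]-sigmatropic hydrogen shift.

B: What would one expect from the structures alone, before any calculation?

A: The forecaster pictured H5 passing from C5 to C4 in one smooth stage through one transition state. The forecaster thought that the phenyl group and the fluorine should do little to the height of the barrier.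

B: And the position of the hydrogen at the top?

A: The forecaster reasoned that a step with a small overall energy change should have H5 roughly midway between the two carbons. Neither bond change should clearly lead, and the transition state should lie centrally along the path.

B: What would the barrier come from?

A: The forecaster reasoned that the barrier should come from partly breaking a carbon-hydrogen bond inside a cyclic arrangement. It expected a further cost from bringing the two end carbons close together.

B: Then let us follow the path.

A: The setting, unless another is named: electronic energy, B3LYP-D3(BJ)/def2-SVP, the gas phase, with a barrier measured from the minimum at the reactant end of the path. Bond orders are Wiberg bond orders in the IAO basis. Look at H5-C5 and H5-C4: 2% into the stretch of the path in which the bonds change, the electronic energy at B3LYP-D3(BJ)/def2-SVP in the gas phase stands at 13.6 kcal/mol above the minimum at the reactant end of the path; H5-C4 is 2.03 Å long (bond order 0.05), H5-C5 is 1.11 Å long (0.90).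

B: Where does the transition state lie?

A: The transition state lies at 49% of the stretch of the path in which the bonds change. The blind forecast that the transition state would be central holds: judged by how far the bond changes have come at the transition state, 50% on average (under 40% early, over 60% late), the transition state is central; the per cent of the stretch says where it lies on the way, which is another measure.

B: In what order do H5-C5 and H5-C4 change?

A: The blind forecast that the two bonds would change together along the path holds: along the path H5-C5 and H5-C4 change together. At the transition state, H5-C5 and H5-C4 are about equally far along.

B: And the shape of the path?

A: The blind forecast that the path would run in one stage holds: along the path the bonds change in one stage.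

B: How high is the barrier?

A: The calculation gives a 38.9 kcal/mol barrier at ωB97M-V/def2-TZVP//B3LYP-D3(BJ)/def2-SVP in the gas phase, in electronic energy, above the minimum at the reactant end of the path. The path itself has a 34.5 kcal/mol barrier at B3LYP-D3(BJ)/def2-SVP in the gas phase, in electronic energy, above the minimum at the reactant end of the path. The blind forecast of 36.0 kcal/mol for the barrier in electronic energy above the minimum at the reactant end of the path at B3LYP-D3(BJ)/def2-SVP in the gas phase proved 1.5 kcal/mol too high, which counts as a hit.

B: And H5-C4 and H5-C5 towards the other end of the stretch?

A: 96% into the stretch of the path in which the bonds change, the electronic energy at B3LYP-D3(BJ)/def2-SVP in the gas phase stands at 15.2 kcal/mol above the minimum at the reactant end of the path; H5-C4 is 1.11 Å long (bond order 0.89), H5-C5 is 2.03 Å long (0.05). At 96% of that stretch the path is not yet at its end: the energy there lies 14.1 kcal/mol above the minimum at the product end of the path. The step has a 1.1 kcal/mol reaction energy at B3LYP-D3(BJ)/def2-SVP in the gas phase, in electronic energy, between the minima at the two ends of the path.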